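In `C[n:7]1[n:4][n:6][c:2](-c2ccc(C3CC3)cc2)[n:9]1>>C[N-:7][N+:9]#[C:2]c1ccc(C2CC2)cc1.[N:4]#[N:6]`, do C2-N6 and N7-N4 both have to break, and does any new bond have to be made?

As drawn, from left to right, this step is a loss of dinitrogen from a 2-substituted tetrazole to a nitrile imine.

Yes, C2-N6 breaks and N7-N4 breaks, and the drawing holds two breaks in all. Look for a new connection and you find none: each pair of labelled atoms bonded on the product side is already a bonded pair in the reactant.

Take the left side, `C[n:7]1[n:4][n:6][c:2](-c2ccc(C3CC3)cc2)[n:9]1`. It is one molecule with a five-membered ring of four nitrogens and one carbon, and the ring runs N7, N4, N6, C2, N9 and back to N7. N7 carries a methyl group, which gives it three neighbours. C2 carries a phenyl ring, which also gives it three neighbours, and that phenyl ring bears a cyclopropyl group at the para position. N4, N6 and N9 carry no substituent, and the drawing puts no formal charge on any ring atom.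

The right side has two molecules. One is dinitrogen, `[N:4]#[N:6]`, made of N4 and N6, with N4-N6 drawn as a triple bond. The other, `C[N-:7][N+:9]#[C:2]c1ccc(C2CC2)cc1`, is an open chain through C2, N9 and N7. There N7 has two neighbours and a formal negative charge, and its single bond runs to N9. N9 has a formal positive charge, and C2-N9 is drawn as a triple bond.

All energies are electronic energies in the gas phase; one set of geometries, optimised at B3LYP-D3(BJ)/def2-SVP, serves both levels; a reaction energy is the difference between the separate, relaxed molecules of the two sides.

The reaction energy of this step is 25.0 kcal/mol at M06-2X/def2-TZVP, 28.2 kcal/mol at ωB97M-V/def2-TZVP, a shift of +3.2 kcal/mol.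

For this class (274 counted steps), shifts run from +3.0 kcal/mol to +5.4 kcal/mol in eight cases of ten, with a median of +3.6 kcal/mol; this step, one of those counted, lies inside that span.

For a further step in this class, add 3.6 kcal/mol to its reaction energy at M06-2X/def2-TZVP to estimate the one at ωB97M-V/def2-TZVP, allowing 1.8 kcal/mol (how far the span above reaches from its median); what the margin covers is the shift's spread among the counted steps, not the error of either level.

This step by the rule: 25.0 kcal/mol plus 3.6 kcal/mol comes to 28.6 kcal/mol; at ωB97M-V/def2-TZVP the calculation gives 28.2 kcal/mol, 0.4 kcal/mol away, inside the margin.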